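We start with what the forecaster has in front of it: the two structures, the bonds that change, the level, the medium and the question asked. It has no number from the calculation, neither an energy nor a distance nor a charge. On the board goes the same drawing: `FC(F)(F)c1ccc([C:2]([CH:7]=[C:5]=[O:6])=[O:9])cc1.C[C:10](C(F)(F)F)=[O:3]>>C[C@@:10]1(C(F)(F)F)[O:9][C:2](c2ccc(C(F)(F)F)cc2)=[CH:7][C:5](=[O:6])[O:3]1`.

As drawn, from left to right, this step is a [4+2] cycloaddition of an alpha-oxoketene with a carbonyl compound to a 1,3-dioxin-4-one.

Partner A is `[O:6]=[C:5]=[CH:7][C:2](=[O:9])c1ccc(C(F)(F)F)cc1`, which bears C2, C5, O6, C7 and O9, and partner B is `C[C:10](=[O:3])C(F)(F)F`, which bears O3 and C10.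

Let us read the drawing slowly. O9 sits on C2, and C2 also carries the aryl ring with its trifluoromethyl group. C2 is joined to C7, and C7 to C5, the central carbon of the ketene, which holds O6. On the other side, C10 carries a methyl group and a trifluoromethyl group, and O3 is its carbonyl oxygen. Two bonds form, O9-C10 and C5-O3. In the drawing, C2-C7 rises to a double bond, while O9-C2, C7-C5 and C10-O3 each drop to a single bond. The product is drawn with a six-membered ring.

Now the forecaster's reasoning. The forecaster pictured both new bonds closing in one event, with one contact running ahead of the other. It reasoned that C5 should be strongly electrophilic, and that O3 should be the atom that leads. It reasoned that O9 should be only a weak nucleophile, so the contact to C10 should lag in spite of the trifluoromethyl group there. At the transition state C5-O3 was expected to be partly formed, and O9-C10 was expected to be still long. The forecaster concluded that such a structure would stand in the centre of the path, neither early nor late. On the energy side, the forecaster thought the ketene highly reactive. It reasoned that the trifluoromethyl group on partner B should weaken O3 as a nucleophile, and that the aryl group on C2 should do the same to O9. These effects should push the barrier up somewhat, while the reactivity of the ketene should keep it in check.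

We begin with the optimised transition state and the contact between C5 and O3. The optimised structure has a C5-O3 distance of 2.07 Å at the transition state. The forecast of 1.85 Å for C5-O3 is 0.22 Å shorter than the calculated value. The other contact comes in with an O9-C10 distance of 2.11 Å. The forecast of 2.40 Å for O9-C10 is 0.29 Å longer than the calculated value. For scale, the product end of the path has a C5-O3 distance of 1.39 Å at the product end of the path and an O9-C10 distance of 1.43 Å.

Distances alone leave us wanting a second measure. A word on what we use next: the bond orders are of Wiberg's kind, in the IAO basis and the charges are IAO charges, at B3LYP-D3(BJ)/def2-SVP. The two new bonds carry a bond order of 0.21 for C5-O3 at the transition state and a bond order of 0.19 for O9-C10. Along the chain of partner A, the calculation finds a bond order of 1.58 for O9-C2, a bond order of 1.20 for C2-C7 and a bond order of 1.45 for C7-C5. The carbonyl of partner B stands at a bond order of 1.66 for C10-O3. How far have the new bonds come? C5-O3 has made 21% of its change in bond order, and O9-C10 has made 20% of its change in bond order. On average the two forming bonds stand at 20% of their change in bond order. As to the place of the saddle point on the path, the blind forecast that the transition state would be central does not hold: the transition state is early. At the transition state, C5-O3 and O9-C10 are about equally far along. The two bonds are thus more nearly in step than in the forecast, which had C5-O3 running well ahead.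

How much charge has crossed between the partners at the transition state? The structure carries a net charge of -0.01 e on partner A at the transition state and a net charge of 0.01 e on partner B at the transition state. Atom by atom, we set a charge of 0.52 e on C5 at the reactant end of the path beside a charge of 0.50 e on C5 at the transition state. On the oxygen of partner B we set a charge of -0.38 e on O3 at the reactant end of the path beside a charge of -0.41 e on O3 at the transition state.

That leaves the energies. Unless something else is named, an energy here is an electronic energy at ωB97M-V/def2-TZVP on geometries from B3LYP-D3(BJ)/def2-SVP in the gas phase, and a barrier is counted from the separated molecules. Which pair of frontier orbitals lies closest? For the separated partner A we write down the HOMO of partner A at -7.4 eV at B3LYP-D3(BJ)/def2-SVP and the LUMO of partner A at -2.3 eV at B3LYP-D3(BJ)/def2-SVP. For partner B we write down the HOMO of partner B at -7.9 eV at B3LYP-D3(BJ)/def2-SVP and the LUMO of partner B at -1.7 eV at B3LYP-D3(BJ)/def2-SVP. The gap from the HOMO of partner A to the LUMO of partner B at B3LYP-D3(BJ)/def2-SVP, 5.8 eV, is larger than the gap from the HOMO of partner B to the LUMO of partner A at B3LYP-D3(BJ)/def2-SVP, 5.5 eV.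

From the two molecules to the ring, the calculation gives a reaction energy of -30.4 kcal/mol in electronic energy between the separate, relaxed molecules of the two sides at ωB97M-V/def2-TZVP//B3LYP-D3(BJ)/def2-SVP in the gas phase. The climb to the transition state comes out as a 3.6 kcal/mol barrier in electronic energy above the separated molecules at ωB97M-V/def2-TZVP//B3LYP-D3(BJ)/def2-SVP in the gas phase. The blind forecast of 16.0 kcal/mol for the barrier in electronic energy above the separated molecules at ωB97M-V/def2-TZVP//B3LYP-D3(BJ)/def2-SVP in the gas phase lies 12.4 kcal/mol over the calculated value.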